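Notes to self: start with the drawing. One molecule is `C/[N+:2]([CH2-:9])=[CH:3]\[C:8](C)=O`. N2 carries a formal plus charge, a methyl group, a double bond to C3 and a single bond to C9. C9 is a bare methylene end with the formal minus charge. C3 has one hydrogen and the acetyl group, joined through C8. The other molecule is `Br[C:7]#[CH:4]`, a terminal alkyne: bromine sits on C7, hydrogen on C4. Each molecule brings two reacting carbons that differ from each other, C3 and C9 on one side, C7 and C4 on the other. That leaves two ways of pairing them.

The fork, then. The substituted carbon at substituted carbon path is drawn as `C/[N+:2]([CH2-:9])=[CH:3]\[C:8](C)=O.Br[C:7]#[CH:4]>>C[N:2]1[CH2:9][CH:4]=[C:7](Br)[C@@H:3]1[C:8](C)=O`. There C3-C7 forms and C9-C4 forms, and the product is `CC(=O)[C@H]1C(Br)=CCN1C`. The substituted carbon at unsubstituted carbon path is drawn as `C/[N+:2]([CH2-:9])=[CH:3]\[C:8](C)=O.Br[C:7]#[CH:4]>>C[N:2]1[CH2:9][C:7](Br)=[CH:4][C@@H:3]1[C:8](C)=O`. There C3-C4 forms and C9-C7 forms, and the product is `CC(=O)[C@H]1C=C(Br)CN1C`. Either product holds a five-membered ring with one double bond. The two differ in where the bromine lands: in one product its ring carbon is bonded to the acetyl-bearing carbon, in the other to the ring methylene.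

The forecaster reasoned that the acetyl group would pull electron density out of C3. It reasoned that the bare methylene C9 would then be the nucleophilic end. On the alkyne, bromine should make C4 the more electrophilic carbon. The forecaster thought that any negative charge on C7 would be stabilized by the bromine next to it. The natural pairing would then be C9 with C4 and C3 with C7. The forecaster judged that the rival pairing would run against the polarization of both molecules. Acetyl and bromine on neighbouring ring positions would count against the natural pairing, but the forecaster judged that the electronic matching would outweigh them. The forecaster expected that the substituted carbon at substituted carbon path would have the lower barrier.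

For the energies, unless something else is named, an energy here is an electronic energy at ωB97M-V/def2-TZVP on geometries from B3LYP-D3(BJ)/def2-SVP in the gas phase and a barrier is counted from the separated molecules. On the two barriers, the blind forecast that the substituted carbon at substituted carbon path would have the lower barrier does not hold: the barrier in electronic energy above the separated molecules at ωB97M-V/def2-TZVP//B3LYP-D3(BJ)/def2-SVP in the gas phase on the substituted carbon at substituted carbon path, 4.0 kcal/mol, and that on the substituted carbon at unsubstituted carbon path, 3.5 kcal/mol, are about the same.

Next, the saddle points, where each path's two new bonds can be read side by side. C9-C4 at the transition state of the substituted carbon at substituted carbon path, 2.40 Å, is shorter than C3-C7, 2.59 Å. Turning to the other path, C9-C7 at the transition state of the substituted carbon at unsubstituted carbon path, 2.37 Å, is shorter than C3-C4, 2.59 Å.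

How far apart do the two barriers sit? The barrier in electronic energy above the separated molecules at ωB97M-V/def2-TZVP//B3LYP-D3(BJ)/def2-SVP in the gas phase of the substituted carbon at unsubstituted carbon path and that of the substituted carbon at substituted carbon path lie 0.5 kcal/mol apart, which counts as about the same. The substituted carbon at unsubstituted carbon path and the substituted carbon at substituted carbon path lie too close to name a winner.

What do the two saddle points share, and where do they part? For the charges, charges are IAO charges and bond orders are Wiberg bond orders in the IAO basis, at B3LYP-D3(BJ)/def2-SVP. On the carbons that came from the molecule with the acetyl group, the two paths are about the same in the charge on C3 and the charge on C9, all at the transition state. What differs between the paths is which alkyne carbon meets which end. Along the path that joins C3 to C7, the saddle point has -0.20 e on C7 at the transition state of the substituted carbon at substituted carbon path and -0.25 e on C4. Along the path that joins C3 to C4, the saddle point has -0.20 e on C7 at the transition state of the substituted carbon at unsubstituted carbon path and -0.24 e on C4.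

Where on the way to the ring do these structures sit? The transition state is early in both paths.

Now the far end of the reaction, with both products in view: the reaction energy in electronic energy between the separate, relaxed molecules of the two sides at ωB97M-V/def2-TZVP//B3LYP-D3(BJ)/def2-SVP in the gas phase on the substituted carbon at substituted carbon path, -81.7 kcal/mol, and that on the substituted carbon at unsubstituted carbon path, -82.0 kcal/mol, are about the same.

One last comparison stays with the barriers: the barrier in electronic energy above the separated molecules at B3LYP-D3(BJ)/def2-SVP in the gas phase on the substituted carbon at substituted carbon path, 0.8 kcal/mol, and that on the substituted carbon at unsubstituted carbon path, 0.6 kcal/mol, are about the same.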